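`C[C:4](Cl)=[C:3]=O.CCC[CH:8]=[O:2]`

Start with what the drawing alone can tell. C4 carries a methyl group and a chlorine atom and is doubly bonded to C3, and C3 is doubly bonded to an oxygen of its own. C8 carries a propyl chain and a hydrogen and is doubly bonded to O2. The step is `C[C:4](Cl)=[C:3]=O.CCC[CH:8]=[O:2]>>CCC[C@@H:8]1[C@@:4](C)(Cl)[C:3](=O)[O:2]1`. Two bonds form, C4-C8 and C3-O2. C4-C3 drops to a single bond, and C8-O2 drops to a single bond. The product `CCC[C@H:8]1[O:2][C:3](=O)[C@:4]1(C)Cl` has a four-membered ring of C8, C4, C3 and O2, and C4 still holds its methyl group and its chlorine atom.

What has to be known? How high is the saddle point between these two molecules, and how much of that figure belongs to the level named beside it? Before any figure is trusted, its origin has to be clear. The saddle point and the minima on both sides were optimised at B3LYP-D3(BJ)/def2-SVP, and every other level here is a single point on those geometries. The level is B3LYP-D3(BJ)/def2-SVP in the gas phase and the energies are given in electronic energy, unless something else is named; a barrier is counted from the separated molecules.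

What does a change of level do to this one saddle point? Begin with the shifts. Set against B3LYP-D3(BJ)/def2-SVP, B3LYP/6-31G(d)//B3LYP-D3(BJ)/def2-SVP raises the barrier, counted from the separated molecules, by 4.8 kcal/mol, both in electronic energy in the gas phase. Next in line, set against B3LYP-D3(BJ)/def2-SVP, M06-2X/6-311+G(d,p)//B3LYP-D3(BJ)/def2-SVP raises the barrier, counted from the separated molecules, by 4.5 kcal/mol, both in electronic energy in the gas phase. The following level keeps the basis set of the geometry's own level. Set against B3LYP-D3(BJ)/def2-SVP, PBE0-D3(BJ)/def2-SVP//B3LYP-D3(BJ)/def2-SVP lowers the barrier, counted from the separated molecules, by 2.1 kcal/mol, both in electronic energy in the gas phase. The last two levels share a functional and differ in basis set. For the one, set against B3LYP-D3(BJ)/def2-SVP, ωB97X-D/6-311+G(d,p)//B3LYP-D3(BJ)/def2-SVP raises the barrier, counted from the separated molecules, by 5.2 kcal/mol, both in electronic energy in the gas phase. For the other, set against B3LYP-D3(BJ)/def2-SVP, ωB97X-D/def2-TZVP//B3LYP-D3(BJ)/def2-SVP raises the barrier, counted from the separated molecules, by 5.7 kcal/mol, both in electronic energy in the gas phase.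

A shift is only a difference, and the sceptic still wants the figures behind it. How high is the barrier at each level? The barrier in electronic energy above the separated molecules in the gas phase, always with the saddle point and the minima on both sides as optimised at B3LYP-D3(BJ)/def2-SVP, comes to 16.6 kcal/mol at B3LYP-D3(BJ)/def2-SVP, 21.4 kcal/mol at B3LYP/6-31G(d), 21.2 kcal/mol at M06-2X/6-311+G(d,p), 14.5 kcal/mol at PBE0-D3(BJ)/def2-SVP, 21.9 kcal/mol at ωB97X-D/6-311+G(d,p) and 22.4 kcal/mol at ωB97X-D/def2-TZVP.

One question is left: what separates the two sides of the step, with the saddle point set aside? The calculation arrives at a -37.9 kcal/mol reaction energy in electronic energy between the separate, relaxed molecules of the two sides at B3LYP-D3(BJ)/def2-SVP in the gas phase and at a -32.7 kcal/mol reaction energy in electronic energy between the separate, relaxed molecules of the two sides at B3LYP/6-31G(d)//B3LYP-D3(BJ)/def2-SVP in the gas phase. The next pair of levels brings a -38.8 kcal/mol reaction energy in electronic energy between the separate, relaxed molecules of the two sides at M06-2X/6-311+G(d,p)//B3LYP-D3(BJ)/def2-SVP in the gas phase and a -45.7 kcal/mol reaction energy in electronic energy between the separate, relaxed molecules of the two sides at PBE0-D3(BJ)/def2-SVP//B3LYP-D3(BJ)/def2-SVP in the gas phase. The last pair brings a -39.1 kcal/mol reaction energy in electronic energy between the separate, relaxed molecules of the two sides at ωB97X-D/6-311+G(d,p)//B3LYP-D3(BJ)/def2-SVP in the gas phase and a -37.9 kcal/mol reaction energy in electronic energy between the separate, relaxed molecules of the two sides at ωB97X-D/def2-TZVP//B3LYP-D3(BJ)/def2-SVP in the gas phase.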